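`CO[c:1]1o[cH:7][cH:3][cH:2]1.Clc1ccccc1[CH:5]=[O:4]`

The furan `CO[c:1]1o[cH:7][cH:3][cH:2]1` carries a methoxy group on C1 and a hydrogen on C7, and the ring oxygen joins these two carbons. In the aldehyde partner, C5 is double-bonded to O4 and carries the group that varies: a 2-chlorophenyl group in `Clc1ccccc1[CH:5]=[O:4]` and a 1,3-dioxolan-2-yl group in `C1COC([CH:5]=[O:4])O1`. This one change sits on an atom that gains a bond. For the 2-chlorophenyl member the step is drawn as `CO[c:1]1o[cH:7][cH:3][cH:2]1.Clc1ccccc1[CH:5]=[O:4]>>CO[C@@:1]12O[C@@H:7]([CH:3]=[CH:2]1)[C@H:5](c1ccccc1Cl)[O:4]2`, and C7-C5 and C1-O4 form in the same step. Within the furan ring, C3-C2 rises to a double bond while C7-C3 and C2-C1 drop to a single bond, and C5-O4 drops to a single bond.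

From these structures the forecaster reasoned that the 1,3-dioxolan-2-yl group would withdraw electron density inductively. C5 should then be more electrophilic and better able to accept C7. The forecaster reasoned that this saturated group would offer no pi system to lose when C5 pyramidalized. The 2-chlorophenyl group was thought to be conjugated with the carbonyl in the free aldehyde. That conjugation should stabilize the reactant and should cost energy when C5 rehybridized. The ortho chlorine was expected to compensate only in part. The forecaster concluded that the 1,3-dioxolan-2-yl member would have the lower barrier and guessed a definite gap between the two.

What follows is electronic energy at ωB97M-V/def2-TZVP on geometries from B3LYP-D3(BJ)/def2-SVP in the gas phase, with each barrier counted from the separated molecules, wherever nothing else is named. The members are compared by their exo transition states, and the endo ones are left out. On the ordering of the two barriers, the blind forecast that the 1,3-dioxolan-2-yl member would have the lower barrier holds: the barrier in electronic energy above the separated molecules at ωB97M-V/def2-TZVP//B3LYP-D3(BJ)/def2-SVP in the gas phase for the 1,3-dioxolan-2-yl member, 11.0 kcal/mol, is lower than that for the 2-chlorophenyl member, 13.5 kcal/mol. The blind forecast of 2.0 kcal/mol for the gap by which the 1,3-dioxolan-2-yl member would lie below the other, both barriers taken in electronic energy above the separated molecules at ωB97M-V/def2-TZVP//B3LYP-D3(BJ)/def2-SVP in the gas phase, came out 0.5 kcal/mol too small, which counts as a hit. In the calculation, the barrier in electronic energy above the separated molecules at ωB97M-V/def2-TZVP//B3LYP-D3(BJ)/def2-SVP in the gas phase of the 1,3-dioxolan-2-yl member lies 2.5 kcal/mol below that of the 2-chlorophenyl member.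

The varied group stands on C5. The bond to ask about next is C7-C5, and then C1-O4. Charges are IAO charges and bond orders are Wiberg bond orders in the IAO basis, at B3LYP-D3(BJ)/def2-SVP. At the transition state of the 2-chlorophenyl member, C7-C5 is further along than C1-O4, and at the transition state of the 1,3-dioxolan-2-yl member, C7-C5 is further along than C1-O4. The two members are about the same in the mean share of their change in bond order that the two forming bonds have made, the charge on C7, the charge on C1, the charge on C5 and the charge on O4, all at the transition state. Turning to how evenly the two forming bonds change, the synchronicity at the transition state of the 2-chlorophenyl member, 0.65, is larger than that at the transition state of the 1,3-dioxolan-2-yl member, 0.58. The transition state is central in both members. At the end of the step, the reaction energy in electronic energy between the separate, relaxed molecules of the two sides at ωB97M-V/def2-TZVP//B3LYP-D3(BJ)/def2-SVP in the gas phase for the 1,3-dioxolan-2-yl member, -10.4 kcal/mol, is lower than that for the 2-chlorophenyl member, -6.3 kcal/mol. Beside these stands one further pair of barriers: the barrier in electronic energy above the separated molecules at B3LYP-D3(BJ)/def2-SVP in the gas phase for the 1,3-dioxolan-2-yl member, 7.9 kcal/mol, is lower than that for the 2-chlorophenyl member, 12.9 kcal/mol.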